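`O=[C:1]=[CH2:3].[OH:10]/[CH:4]=[CH:11]\[C:5]#[CH:6]`

Start with the bonds. C3-H10 forms. C1-C6 forms. O10-H10 breaks. That is the skeleton of the step, and I fix it before anything else.

Now the molecules. One is `O=[C:1]=[CH2:3]`, the other is `[OH:10]/[CH:4]=[CH:11]\[C:5]#[CH:6]`. H10 sits on O10 at one end of the second molecule. C6 is the terminal alkyne carbon at the other end. C1 is the central carbon of the small molecule, and C3 is its methylene carbon.

I move H10 over to C3. I join C6 to C1. Then the chain in between has to be redrawn. C4-O10 rises to a double bond. C4-C11 drops to a single bond. C11-C5 rises to a double bond. C6-C5 goes from triple to double as drawn. C3-C1 drops to a single bond. What I get is `O=[C:1]([CH:6]=[C:5]=[CH:11][CH:4]=[O:10])[CH3:3]`, with a methyl group at C3 and an aldehyde at C4.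

At the saddle point the reacting atoms form a ring of eight atoms. I take that as given and go on.

The energies need a convention: unless something else is named, an energy here is an electronic energy at B3LYP-D3(BJ)/def2-SVP in the gas phase, and a barrier is counted from the separated molecules. The saddle point and the minima on both sides were optimised at that level, and the other two levels are single points on those structures.

How much does the barrier move when the level changes? Which way does it go each time?

I take the shifts one at a time. Set against B3LYP-D3(BJ)/def2-SVP, B3LYP/def2-SVP//B3LYP-D3(BJ)/def2-SVP raises the barrier, counted from the separated molecules, by 5.4 kcal/mol, both in electronic energy in the gas phase. Next level: set against B3LYP-D3(BJ)/def2-SVP, ωB97M-V/def2-TZVP//B3LYP-D3(BJ)/def2-SVP raises the barrier, counted from the separated molecules, by 9.5 kcal/mol, both in electronic energy in the gas phase.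

Now the barriers themselves, same order. For this step, keeping the structures of the saddle point and of the minima on both sides as B3LYP-D3(BJ)/def2-SVP gave them, the barrier in electronic energy above the separated molecules in the gas phase is 8.4 kcal/mol at B3LYP-D3(BJ)/def2-SVP, 13.8 kcal/mol at B3LYP/def2-SVP and 17.8 kcal/mol at ωB97M-V/def2-TZVP.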